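Which bonds change in the step `[CH:8]#[N+:5][NH-:1].CC[C:4](C(=O)OC)=[CH2:9]>>CC[C@@:4]1(C(=O)OC)[CH:8]=[N:5][NH:1][CH2:9]1`, and what is the barrier of that step?

On the left, `[CH:8]#[N+:5][NH-:1]` is a chain of three heavy atoms. C8 at one end bears one hydrogen and is triply bonded to N5. N5 bears no hydrogen and carries the positive formal charge. N1 at the other end bears one hydrogen and carries the negative formal charge. Neither end has a further substituent. The partner `CC[C:4](C(=O)OC)=[CH2:9]` has its double bond between C4 and C9. C9 is a methylene end with two hydrogens. C4 has no hydrogen and bears an ethyl group and a methyl ester group, whose carbonyl carbon is bonded directly to C4.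

The step drawn here, read from left to right, is a 1,3-dipolar cycloaddition of a nitrile imine to an alkene.

Two bonds form in this step, and each joins one molecule to the other. C8-C4 is a new bond from the carbon end of the nitrile imine to the alkene carbon that bears the ethyl and ester groups. N1-C9 is a new bond from the nitrogen end to the methylene end of the alkene. C4-C9 drops to a single bond. C8-N5, triple as drawn on the left, is a double bond as drawn on the right. At the saddle point the reacting atoms form a ring of five atoms, and the ester carbonyl group is s-cis to the reacting C4-C9 double bond.

The product `CC[C@@:4]1(C(=O)OC)[CH:8]=[N:5][NH:1][CH2:9]1` has a new five-membered ring of C4, C8, N5, N1 and C9, and the formal charges on N5 and N1 are gone. C4 now bears the ethyl group, the ester group, C8 and C9, and is drawn as a stereocentre. C8 keeps its hydrogen, N1 keeps its hydrogen, and C9 keeps its two.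

On geometries from B3LYP-D3(BJ)/def2-SVP throughout: electronic energies in the gas phase, with barriers from the separated molecules. -6.9 kcal/mol: by so much this step's barrier moves from B3LYP/def2-SVP, 9.1 kcal/mol, to B3LYP-D3(BJ)/def2-SVP, 2.2 kcal/mol. Its class, 173 steps computed alike, has a median of -6.6 kcal/mol for that change, with eight of ten from -7.9 kcal/mol to -5.7 kcal/mol: this step lies inside that span. Add the class's median to a barrier at B3LYP/def2-SVP: in eight of ten or more of these steps the sum lay within 1.3 kcal/mol of the barrier at B3LYP-D3(BJ)/def2-SVP; on a next step of the class allow for as much. On this step itself 9.1 kcal/mol with the median added gives 2.5 kcal/mol, 0.3 kcal/mol from the 2.2 kcal/mol at B3LYP-D3(BJ)/def2-SVP: within that allowance.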